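Which bonds have to be made and which have to change in `[CH:3]#[N+:5][CH2-:6].CC[C:1]#[C:4]C>>CC[C:1]1=[C:4](C)[CH:3]=[N:5][CH2:6]1`? The step drawn here, read from left to right, is a 1,3-dipolar cycloaddition of a nitrile ylide to an alkyne.

You have two bonds to make, C3-C4 and C6-C1, and you have none to break. Take the nitrile ylide, `[CH:3]#[N+:5][CH2-:6]`, to begin with. What do you see there? You see a chain of three atoms: C3, N5 and C6. C3 is a terminal carbon that carries one hydrogen, and a triple bond ties it to N5. N5 carries the formal positive charge and a single bond to C6. C6 is a methylene end with the formal negative charge. The two carbon ends of this chain, C3 and C6, are the atoms that take on new partners.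

Now turn to the alkyne, `CC[C:1]#[C:4]C`. Its triple bond, C4-C1, stands inside a chain of five carbons. What sits on each alkyne carbon? C1 bears an ethyl group, C4 bears a methyl group, and neither bears a hydrogen. The two alkyne carbons differ, so you must read the labels to see which pairing is drawn. C3, the carbon with the hydrogen, joins C4, the carbon with the methyl group. C6, the methylene end, joins C1, the carbon with the ethyl group.

What do you get? The product, `CC[C:1]1=[C:4](C)[CH:3]=[N:5][CH2:6]1`, holds a new five-membered ring of C1, C4, C3, N5 and C6. C4-C1 is now a double bond in that ring, another double bond joins C3 and N5, and the formal charges are gone.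

The geometries come from B3LYP-D3(BJ)/def2-SVP; the barriers, electronic energies in the gas phase, count from the separated molecules. At B3LYP/def2-SVP this step's barrier is 15.9 kcal/mol, at B3LYP-D3(BJ)/def2-SVP 10.0 kcal/mol: a move by -5.9 kcal/mol. That move has a median of -6.4 kcal/mol in its class (31 steps computed alike) and runs from -11.5 kcal/mol to -5.6 kcal/mol in eight of ten: this step lies inside that span. Add the class's median to a barrier at B3LYP/def2-SVP: in eight of ten or more of these steps the sum lay within 5.1 kcal/mol of the barrier at B3LYP-D3(BJ)/def2-SVP; on a next step of the class allow for as much. For this step too the sum came within the allowance: 9.5 kcal/mol, 0.5 kcal/mol from its barrier at B3LYP-D3(BJ)/def2-SVP; with nothing added the two barriers lie 5.9 kcal/mol apart; this step is itself among the 31 steps counted.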